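Start with what the drawing vouches for: `CO[C:9](=[S:7])[O:3][c:5]1ccc(-c2cccc(C#N)c2)cc1>>CO[C:9]([S:7][c:5]1ccc(-c2cccc(C#N)c2)cc1)=[O:3]`. On the left, C9 carries a methoxy group, a double bond to S7 and a single bond to O3, and O3 links C9 to C5, a carbon of a benzene ring. That ring bears, opposite C5, a second benzene ring with a cyano group at its meta position. On the right, S7 stands between C9 and C5, and O3 is the double-bonded partner of C9.

The step drawn here, read from left to right, is a 1,3 shift of an aryl group from oxygen to sulfur in O-aryl thiono compounds.

At the ring carbon, C5-S7 forms and C5-O3 breaks. Around C9, O3-C9 rises to a double bond and C9-S7 drops to a single bond.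

What has to be known? How high is the saddle point between these two structures? Does that height stay put when the structures are kept and the method for their energies is changed? And where does the step end, measured against where it began?

Every barrier needs its terms named. Throughout, the level is ωB97M-V/def2-TZVP//B3LYP-D3(BJ)/def2-SVP in the gas phase, the energies are given in electronic energy and a barrier is counted from the reactant at its lowest located minimum, unless something else is named. The climb to the saddle point comes out as a 44.7 kcal/mol barrier in electronic energy above the reactant at its lowest located minimum at ωB97M-V/def2-TZVP//B3LYP-D3(BJ)/def2-SVP in the gas phase.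

How much of that figure belongs to the method? The test is to keep the geometries and change only the energy calculation. Level after level on the same structures (the saddle point and the minima on both sides, from B3LYP-D3(BJ)/def2-SVP), the barrier in electronic energy above the reactant at its lowest located minimum in the gas phase reads 43.2 kcal/mol at B3LYP-D3(BJ)/def2-SVP, 42.1 kcal/mol at B3LYP-D3(BJ)/6-31G(d), 47.9 kcal/mol at M06-2X/6-31G(d), 47.0 kcal/mol at M06-2X/def2-TZVP and 44.7 kcal/mol at ωB97M-V/def2-TZVP.

Each entry can also be held against the level that produced the geometries. Take the nearest pair. From B3LYP-D3(BJ)/def2-SVP to B3LYP-D3(BJ)/6-31G(d)//B3LYP-D3(BJ)/def2-SVP the barrier, counted from the reactant at its lowest located minimum, falls by 1.1 kcal/mol; both barriers are in electronic energy in the gas phase. The check repeats for the remaining pairs. For the next one, from B3LYP-D3(BJ)/def2-SVP to M06-2X/6-31G(d)//B3LYP-D3(BJ)/def2-SVP the barrier, counted from the reactant at its lowest located minimum, rises by 4.7 kcal/mol; both barriers are in electronic energy in the gas phase. For the last one, from B3LYP-D3(BJ)/def2-SVP to M06-2X/def2-TZVP//B3LYP-D3(BJ)/def2-SVP the barrier, counted from the reactant at its lowest located minimum, rises by 3.8 kcal/mol; both barriers are in electronic energy in the gas phase.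

One question is left: where does the step lead? The path ends in a reaction energy that comes to -16.7 kcal/mol in electronic energy between the minima at the two ends of the path at B3LYP-D3(BJ)/def2-SVP in the gas phase. The step also carries a reaction energy that comes to -18.6 kcal/mol in electronic energy between the minima at the two ends of the path at ωB97M-V/def2-TZVP//B3LYP-D3(BJ)/def2-SVP in the gas phase.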